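`Cl[C:6]#[N+:4][O-:2].CC[C:9](C(C)(C)C)=[S:8]>>CC[C@:9]1(C(C)(C)C)[O:2][N:4]=[C:6](Cl)[S:8]1`

`Br[C:6]#[N+:4][O-:2].CC[C:9](C(C)(C)C)=[S:8]>>CC[C@@:9]1(C(C)(C)C)[O:2][N:4]=[C:6](Br)[S:8]1`

The two reactions shown share their class: either one, taken from left to right as drawn, is a 1,3-dipolar cycloaddition of a nitrile oxide to a thiocarbonyl group.

The single change between the two structures: C6 carries chlorine in the chloro member and bromine in the bromo member. Left-hand side of each reaction: two separate molecules. One is the nitrile oxide, a chain of O2, N4 and C6 with a positive formal charge on N4 and a negative one on O2. The other is the thiocarbonyl compound, where C9 bears an ethyl group and a tert-butyl group and is double-bonded to S8. Right-hand side of each: one molecule, a five-membered ring running C9, O2, N4, C6, S8 and back to C9. Two bonds are new, C6-S8 and O2-C9. No connection between two atoms is lost outright. C6-N4 is triple on the left and double on the right. S8-C9 drops to a single bond. The formal charges on N4 and O2 are gone on the right. On the left, the chlorine or bromine is bonded to C6, the end of the nitrile oxide chain. On the right, it is bonded to the same atom, now the ring carbon between N4 and S8. On both sides it sits directly on an atom whose bonds change.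

The four reaction energies are electronic energies, computed at B3LYP-D3(BJ)/def2-SVP; which member has the lower, that is the more negative, reaction energy is said only for differences above 1.0 kcal/mol; one definition serves both members: right-hand side less left-hand side, taken between the separate, relaxed molecules of the two sides; the four numbers rest on the structures optimised in the gas phase.

In the gas phase the chloro member shows a reaction energy of -50.7 kcal/mol, the bromo member one of -48.2 kcal/mol; the two differ by 2.5 kcal/mol, with the chloro member the lower.

The chloro member has a reaction energy of -49.5 kcal/mol in a conductor-like polarizable continuum model of toluene, the bromo member one of -47.0 kcal/mol; the difference comes to 2.5 kcal/mol, and the lower value belongs to the chloro member.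

Run the bromo member's reaction forwards and the chloro member's backwards, on paper: the energy of that exchange is the bromo member's reaction energy less the chloro member's.

Between the gas phase and the conductor-like model of toluene the shifts in reaction energy are +1.2 kcal/mol for the chloro member, +1.2 kcal/mol for the bromo member; the difference is +2.5 kcal/mol both times: unchanged to the tenth.

In this class, where 83 pairs of 59 reactions are counted, a reaction energy shifts by 1.0 kcal/mol in the median, a difference by 0.1 kcal/mol (sizes only); eight in ten differences change by 0.5 kcal/mol at most; of 55 pairs with a lower member in the gas phase, that member is still the lower in the conductor-like model of toluene in 53, the other one in none, and the call is too close in 2; that count includes this pair.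

In the case of one more pair from this class, take the difference as it stands in the gas phase and use that value in the conductor-like model of toluene: eight pairs out of ten stay within 0.5 kcal/mol; of the 55 ranked pairs the ranking survives in 53; one reaction energy alone shifts by 1.0 kcal/mol in the median, at least double the 0.1 kcal/mol of a difference; the counts compare one setting with the other and give no verdict on the continuum model.

In this pair the difference is the same to the tenth at both settings, within the rule's 0.5 kcal/mol; the ranking is the same both times: the chloro member lies lower in the gas phase and in the conductor-like model of toluene.

How often such an estimate holds was counted on some computed cases of the class; for further cases it may hold less often.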